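Look at what sits on the reacting atoms. In the azide `N#Cc1ccc([N:2]=[N+:8]=[N-:7])cc1`, N2 carries an aryl ring with a cyano group in the para position, N8 is the middle nitrogen and N7 the end one. The alkene `N#CC[CH:4]=[CH2:9]` has a bare methylene end, C9, and its other carbon, C4, carries a cyanomethyl group. The alkene `C[CH:4]=[CH2:9]` has a methyl group in that place, and this is the one change between the two reactions. The cyanomethyl member is drawn as `N#Cc1ccc([N:2]=[N+:8]=[N-:7])cc1.N#CC[CH:4]=[CH2:9]>>N#CC[C@H:4]1[N:7]=[N:8][N:2](c2ccc(C#N)cc2)[CH2:9]1`, the methyl member as `N#Cc1ccc([N:2]=[N+:8]=[N-:7])cc1.C[CH:4]=[CH2:9]>>C[C@H:4]1[N:7]=[N:8][N:2](c2ccc(C#N)cc2)[CH2:9]1`. Two bonds form, N2-C9 and N7-C4, and a ring of five atoms closes. In the drawn product, C4-C9 drops to a single bond, and so does N2-N8. The varied group therefore stands directly on an atom that takes a new bond, with its cyano group one saturated carbon away from C4.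

The forecaster reasoned that the cyano group on the aryl ring leaves the azide short of electrons, so that the alkene's willingness to give electrons should govern the reaction. A methyl group on C4 would push a little electron density into the double bond. The forecaster argued that a cyano group on that methyl would pull electrons away and make the alkene a poorer donor. That saturated carbon should insulate the double bond from much of the pull. The forecaster expected the methyl member to have the lower barrier and put a figure on the gap.

What follows is electronic energy at ωB97M-V/def2-TZVP on geometries from B3LYP-D3(BJ)/def2-SVP in the gas phase, with each barrier counted from the separated molecules, wherever nothing else is named. On the order of the two members: the blind forecast that the methyl member would have the lower barrier does not hold: the barrier in electronic energy above the separated molecules at ωB97M-V/def2-TZVP//B3LYP-D3(BJ)/def2-SVP in the gas phase for the methyl member, 19.6 kcal/mol, is higher than that for the cyanomethyl member, 18.0 kcal/mol. The blind forecast of 1.5 kcal/mol for the gap by which the methyl member would lie below the other, both barriers taken in electronic energy above the separated molecules at ωB97M-V/def2-TZVP//B3LYP-D3(BJ)/def2-SVP in the gas phase, came out 3.1 kcal/mol too large. Put as one figure, the barrier in electronic energy above the separated molecules at ωB97M-V/def2-TZVP//B3LYP-D3(BJ)/def2-SVP in the gas phase of the methyl member lies 1.6 kcal/mol above that of the cyanomethyl member.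

Now to the transition state of each member. By bond order is meant the Wiberg bond order in the IAO basis, by charge the IAO charge, at B3LYP-D3(BJ)/def2-SVP. The change sits on C4, and the question is what it does to N7-C4 at that carbon and to N2-C9 at the methylene end. The charges on those four atoms belong to the same question. Read across both members, the two members are about the same in the share of its change in bond order that N2-C9 has made, the share of its change in bond order that N7-C4 has made, the charge on N2, the charge on N7, the charge on C9 and the charge on C4, all at the transition state. As for the position along the path, the transition state is early in both members.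

The step ends in the ring products `N#CC[C@@H]1CN(c2ccc(C#N)cc2)N=N1` and `C[C@@H]1CN(c2ccc(C#N)cc2)N=N1`, and the reaction energy in electronic energy between the separate, relaxed molecules of the two sides at ωB97M-V/def2-TZVP//B3LYP-D3(BJ)/def2-SVP in the gas phase for the methyl member, -32.8 kcal/mol, is lower than that for the cyanomethyl member, -31.7 kcal/mol. Turning back to the barriers, the barrier in electronic energy above the separated molecules at B3LYP-D3(BJ)/def2-SVP in the gas phase for the methyl member, 13.1 kcal/mol, is higher than that for the cyanomethyl member, 11.9 kcal/mol.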